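For the step `C/[N:4]=[N+:6](\C)[N-:7]C(=O)C(F)(F)F.C1C[CH:2]=[CH:1]O1>>C[N:4]1[N:6](C)[N:7](C(=O)C(F)(F)F)[C@@H:1]2OCC[C@H:2]12`, which bonds are made and changed, and what barrier does the calculation give for it? As drawn, from left to right, this step is a 1,3-dipolar cycloaddition of an azimine to an alkene. Two bonds have to be made, N4-C2 and N7-C1. N4-N6 drops to a single bond, and C2-C1 drops to a single bond.

The azimine is an open chain of three nitrogen atoms. N4, at one end, is joined to N6 by the double bond, carries a methyl group and is drawn uncharged. N6, in the middle, carries the second methyl group and a formal positive charge. N7, at the other end, is singly bonded to N6, carries a formal negative charge and bears a trifluoroacetyl group, a carbonyl carbon with a trifluoromethyl group on it. The alkene is a five-membered ring of one oxygen atom and four carbon atoms. C1 bears the ring oxygen and one hydrogen; C2 bears a ring methylene group and one hydrogen. A second methylene group completes the ring between that first methylene and the oxygen. The methyl-bearing end of the chain, N4, thus meets C2, and the end with the trifluoroacetyl group, N7, meets the oxygen-bearing carbon C1. The transition state of this step has the endo shape.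

A new five-membered ring closes from N4, N6, N7, C1 and C2, fused to the oxygen ring along C1-C2. Its three nitrogen atoms are linked by single bonds and are drawn uncharged, and C1 and C2 are now stereocentres, C1 bearing oxygen and nitrogen, C2 bearing nitrogen and carbon.

Electronic energies in the gas phase, barriers from the separated molecules; both levels on geometries from B3LYP-D3(BJ)/def2-SVP. 3.0 kcal/mol at B3LYP-D3(BJ)/def2-SVP, 9.9 kcal/mol at B3LYP-D3(BJ)/def2-TZVP: this step's barrier moves by +6.9 kcal/mol between the two. Eight of ten of the 162 steps of its class computed alike show a move between +4.5 kcal/mol and +7.8 kcal/mol, with a median of +6.4 kcal/mol: this step lies inside that span. What to allow for on a next step of this class computed alike: 1.9 kcal/mol around the barrier at B3LYP-D3(BJ)/def2-SVP with the class's median added, as in eight of ten or more of these steps. On this step itself 3.0 kcal/mol with the median added gives 9.4 kcal/mol, 0.5 kcal/mol from the 9.9 kcal/mol at B3LYP-D3(BJ)/def2-TZVP: within that allowance; without the median added the miss is 6.9 kcal/mol; this step is one of the 162 steps counted.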